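In `[H]/N=C\[C:8]1=[CH:6][CH:3](O)[CH2:2]1>>[H]/N=C\[C:8](/[CH:6]=[CH:3]\O)=[CH2:2]` the bond that has to break is C3-C2, and the bonds that have to be remade are C3-C6, C8-C6 and C2-C8. Steps of two public data sets, computed anew, with the same pattern of forming, breaking and order-changing bonds between the same elements make up its class. The reactant is a cyclobutene, a four-membered carbon ring made up of C2, C3, C6 and C8, with its ring double bond between C8 and C6. C8 carries an imine group outside the ring: a carbon that bears one hydrogen and is doubly bonded to a nitrogen, which bears a hydrogen of its own. As drawn, the hydrogen on that nitrogen and the ring atom C8 stand cis across the imine double bond. C6 bears one hydrogen. C3 is a saturated ring carbon that bears a hydroxyl group and one hydrogen, and it is bonded to both C6 and C2. C2 is a methylene carbon that links C3 to C8. The hydroxyl group and the imine group lie outside the set of bonds that change. The C3-C2 bond breaks, and the ring opens there. C3-C6 rises to a double bond. C8-C6 drops to a single bond. C2-C8 rises to a double bond. At the saddle point the reacting atoms form a ring of four atoms. The product is an open-chain diene, and its new features are a terminal methylene group doubly bonded to C8 and an enol unit in which C3 bears the hydroxyl group, which stands cis to C8 across the new double bond as drawn. Gas phase, electronic energies, barriers from the minimum at the reactant end of the path; the geometries come from B3LYP-D3(BJ)/def2-SVP. This step's barrier reads 41.2 kcal/mol at M06-2X/def2-TZVP and 41.6 kcal/mol at ωB97M-V/def2-TZVP, a move by +0.4 kcal/mol. Over 40 steps of the class, computed alike, that change has a median of +0.7 kcal/mol; its middle eight tenths run from 0.0 kcal/mol to +1.0 kcal/mol: this step lies inside that span. For a next step of this class computed alike: add the class's median to the barrier at M06-2X/def2-TZVP and allow for 0.7 kcal/mol: in eight of ten or more of these steps the sum lay that near the barrier at ωB97M-V/def2-TZVP. On this step itself 41.2 kcal/mol with the median added gives 41.9 kcal/mol, 0.3 kcal/mol from the 41.6 kcal/mol at ωB97M-V/def2-TZVP: within that allowance; taken as it is, the barrier at M06-2X/def2-TZVP misses that at ωB97M-V/def2-TZVP by 0.4 kcal/mol; this step is itself among the 40 steps counted.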